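Study note on one step: `C([CH2:3][Br:7])CC[N:8](Cc1[nH]c2ccccc2c1)[C@H]1CN[C@@H](C(c2ccccc2)c2ccccc2)CC1>>[Br-:7].c12c(cccc1)[nH]c(c2)C[N+:8]1(CCC[CH2:3]1)[C@H]1CN[C@H](CC1)C(c1ccccc1)c1ccccc1`.

The forecaster thought at once of the lone pair on N8 attacking C3 of its own chain and pushing bromide out. Read left to right, the step is a cyclisation in which an amine expels bromide from its own chain. As drawn, the chain has four carbons between N8 and Br7. The product side shows a five-membered ring around a positive nitrogen, beside a bromide anion. C3-N8 forms and Br7-C3 breaks.

Two neutral groups would become a cation and an anion. The forecaster reasoned that this separation of charge would be poorly rewarded in the gas phase. The five-membered closure should bring N8 near C3 easily, although the tether should bend the nitrogen-carbon-bromine angle away from linear. The forecaster judged N8 a fairly strong nucleophile because of its three alkyl-type substituents. The piperidine ring carbon and the indolylmethyl group might hinder it a little. Bromide should leave well. The forecaster thought the departing bromide could also find the indole hydrogen and feel the developing ammonium charge nearby. Against all this, the forecaster reasoned that the gas phase would offer the ion pair no stabilisation.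

For the geometry, the forecaster pictured a late, strongly polarised transition state with Br7-C3 clearly stretched. The forecaster expected C3-N8 to be well formed but long, and it reasoned that ring closure would keep that bond a bit long.

On to the energy. The neural network potential OrbMol v2 yielded the structures and energies. The measure is gas-phase electronic energy, from the reactant-side minimum. The ring closure comes with a barrier of 24.3 kcal/mol. The blind forecast of 21.0 kcal/mol for the barrier ended up 3.3 kcal/mol too low. For the step overall, the calculation adds a reaction energy that comes to -4.9 kcal/mol from the first minimum to the last, where the products stay together as an ion pair. One starting conformer stands behind the barrier.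

Next, the two changing bonds. GFN2-xTB provided the bond orders, of Wiberg's kind. The computed saddle point shows a Br7-C3 bond order of 0.57 at the transition state and a C3-N8 bond order of 0.31. These bond orders put the transition state earlier than the late one the forecaster pictured. On the leaving side, the computed structures have Br7-C3 at 1.96 Å at the path's start and Br7-C3 measuring 2.48 Å in the transition structure. The forecast of 2.55 Å for Br7-C3 ended up 0.07 Å too long. On the forming side, the calculation yields C3-N8 at 1.52 Å at the path's product end and C3-N8 measuring 2.06 Å at the saddle point. The forecast of 2.08 Å for C3-N8 came out 0.02 Å too long. The potential mimics ωB97M-V/def2-TZVPD.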